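`N/[CH:6]=[C:8](\N)C[O:2][CH:9]=O`

An amino group stands on C6 and another on C8, the two ends of a carbon-carbon double bond, and C8 also bears a methylene carbon that leads through O2 to the formyl carbon C9: `N/[CH:6]=[C:8](\N)C[O:2][CH:9]=O>>N[C@@H:6]([CH:9]=O)[C@@:8]1(N)C[O:2]1`. In this step a carbon-carbon bond forms, a carbon-oxygen bond forms, a carbon-oxygen bond breaks and a carbon-carbon double bond becomes a single bond; the steps of its class, steps that start from one molecule, taken from a public data set and computed anew, all share this pattern of bonds between the same elements. Membership goes by the changing bonds and by which of them share an atom, not by what else the molecule bears; the largest member has 10 non-hydrogen atoms.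

What kind of molecule is the reactant? It is a formate ester: O2 is the ester oxygen, C9 bears one hydrogen and the carbonyl oxygen, and C6 bears one hydrogen.

Which bonds change, and between which atoms? C9-O2 breaks, and the formyl carbon is lost from the ester oxygen. C9-C6 forms, a new carbon-carbon bond from the formyl carbon to C6. C8-O2 forms, and C8-C6 drops to a single bond. At the saddle point, C6, C8, O2 and C9 make up the ring of four reacting atoms.

What is new in the product? A ring of three atoms is new, made of C8, O2 and the methylene carbon. C6 now bears the formyl group, and C8 keeps its amino group as a ring atom bonded to C6. Both C6 and C8 are drawn as stereocentres.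

The geometries come from B3LYP-D3(BJ)/def2-SVP; the barriers, electronic energies in the gas phase, count from the minimum at the reactant end of the path.

52.6 kcal/mol at M06-2X/def2-TZVP, 49.3 kcal/mol at ωB97M-V/def2-TZVP: this step's barrier moves by -3.3 kcal/mol between the two. Eight of ten of the 125 steps of its class computed alike show a move between -3.8 kcal/mol and -1.8 kcal/mol, with a median of -2.7 kcal/mol: this step lies inside that span. What carries over to a next step computed alike is the barrier at M06-2X/def2-TZVP plus the class's median, with an allowance of 1.1 kcal/mol, as an estimate of the barrier at ωB97M-V/def2-TZVP: in the class itself that held for eight of ten or more of the steps. If nothing is added, this step's barrier at M06-2X/def2-TZVP is 3.3 kcal/mol off the one at ωB97M-V/def2-TZVP; the sum with the median, 49.9 kcal/mol, is 0.6 kcal/mol off, within the allowance. This step belongs to the 125 steps counted.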